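`COc1ccc([N:6]2[CH2:7][C:8]2(C#N)C#N)cc1`

The reactant holds a three-membered ring of one nitrogen and two carbons. N6, the ring nitrogen, carries a para-methoxyphenyl group, with the methoxy group para to N6 on the aryl ring. C8, a ring carbon, carries two cyano groups and no hydrogen. C7, the other ring carbon, is a methylene carbon with no substituent of its own. The drawn step is `COc1ccc([N:6]2[CH2:7][C:8]2(C#N)C#N)cc1>>COc1ccc([N+:6](=[CH2:7])[C-:8](C#N)C#N)cc1`. As drawn, from left to right, this step is a ring opening of an aziridine to an azomethine ylide. Read from the drawing, C8-C7 breaks, and N6-C7 rises to a double bond. Along the path a bond is described by its length and its bond order; by bond order is meant the Wiberg bond order in the IAO basis. The aryl group stays on N6 and both cyano groups stay on C8. C7 and C8 both stay bonded to N6, so the three former ring atoms form an open chain with N6 in the middle. As drawn, that chain carries a formal positive charge on N6 and a formal negative charge on C8.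

From these structures the forecaster reasoned that the electrons of C8-C7 would spread over C7, N6 and C8. It reasoned that N6 would become an iminium-like center with double-bond character to C7, while C8 would take up the negative charge. The forecaster argued that the two cyano groups would be the decisive feature. It expected them to stabilize the developing carbanion by delocalization and so to reduce the barrier. The forecaster thought that much of the charge separation would already be present at the transition state. The para-methoxyphenyl group was expected to stabilize the positive end of the chain. The opening of the ring should add a further push. The forecaster concluded that these effects would make the opening facile next to the unsubstituted ring. The forecaster reasoned that the open form would be stabilized yet still charge-separated, and that it would be unlikely to lie much below the reactant. It concluded that the transition state should stand near the middle of the path. The forecaster pictured the breaking of C8-C7 and the twist at C8 as one concerted motion, and it expected a single transition state on a path of one stage.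

The calculation now takes the reaction along its path. For every energy that comes next, barriers are counted from the minimum at the reactant end of the path; unless something else is named they are given in electronic energy, in the gas phase, at B3LYP-D3(BJ)/def2-SVP. The ring bond to look at is C8-C7. 5% into the stretch of the path in which the bonds change, the electronic energy at B3LYP-D3(BJ)/def2-SVP in the gas phase stands at 9.2 kcal/mol above the minimum at the reactant end of the path; C8-C7 is 1.61 Å long (bond order 0.86).

How high is the saddle point of this path? The calculation gives a barrier of 23.8 kcal/mol in electronic energy above the minimum at the reactant end of the path at B3LYP-D3(BJ)/def2-SVP in the gas phase. Beside it stands a barrier of 31.7 kcal/mol in electronic energy above the minimum at the reactant end of the path at ωB97M-V/def2-TZVP//B3LYP-D3(BJ)/def2-SVP in the gas phase. For this height, the blind forecast of 22.0 kcal/mol for the barrier in electronic energy above the minimum at the reactant end of the path at B3LYP-D3(BJ)/def2-SVP in the gas phase was 1.8 kcal/mol too low, which counts as a hit.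

Where does that saddle point lie? The transition state comes at 63% of the stretch of the path in which the bonds change. There the ring bond C8-C7 is again the one to read. 63% into the stretch of the path in which the bonds change, the electronic energy at B3LYP-D3(BJ)/def2-SVP in the gas phase stands at 23.8 kcal/mol above the minimum at the reactant end of the path; C8-C7 is 1.99 Å long (bond order 0.52). At 63% of that stretch the path is not yet at its end: the energy there lies 27.0 kcal/mol above the minimum at the product end of the path. The step has a reaction energy of -3.2 kcal/mol in electronic energy between the minima at the two ends of the path at B3LYP-D3(BJ)/def2-SVP in the gas phase.

Where along the stretch does C8-C7 stand at the middle of its change? C8-C7 reaches half of its change at 58% of the stretch of the path in which the bonds change. The blind forecast that the transition state would be central holds: judged by how far the bond changes have come, the transition state is central. As for the shape of the path, the forecast that the path would run in one stage holds: along the path the bonds change in one stage. This step's reaction energy is better taken from ωB97M-V/def2-TZVP, which on the same geometries gives +5.1 kcal/mol. In electronic energy the step is therefore uphill, not downhill.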